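What happens on the way to the transition state of `c1ccc([C:7]#[N+:5][S-:8])cc1.COC(=O)CC[C:3]#[CH:1]>>COC(=O)CC[c:3]1[c:7](-c2ccccc2)[n:5][s:8][cH:1]1`, and how hard is the climb?

The forecaster thought at once of a very reactive dipole, with a weak carbon-nitrogen-sulfur pi system that should bend easily toward the ring. To follow that thought, you need the drawing in front of you, so let us read it slowly. Partner A is `[S-:8][N+:5]#[C:7]c1ccccc1`, which bears N5, C7 and S8, and partner B is `[CH:1]#[C:3]CCC(=O)OC`, which bears C1 and C3. As drawn, from left to right, this step is a 1,3-dipolar cycloaddition of a nitrile sulfide to an alkyne.

In partner A, C7 stands between the phenyl ring and N5, with a formal positive charge on N5 and a formal negative charge on S8. Partner B ends in a carbon-carbon triple bond. Its terminal carbon C1 bears a hydrogen, and C3 bears the two-carbon chain that leads to the methyl ester. Now look at the product and walk round its ring. You meet C1, C3, C7, N5 and S8, and then you are back at C1. The phenyl ring is still on C7, the chain is still on C3, and C1 still has its hydrogen. The new bonds are C7-C3 and S8-C1. The product ring has five members.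

Now take the reasoning one step at a time, as the forecaster did. The forecaster reasoned that C7 would be the more electrophilic end of the dipole. It took C3 for the more nucleophilic alkyne carbon, probably wrongly, since in such an alkyne that is usually the terminal carbon C1, and from that premise it reasoned that the C7-C3 bond should be the more advanced one. Sulfur was thought to be large and soft with diffuse orbitals, so its bond to C1 could stay quite long and still be bonding. The forecaster expected the sulfur-carbon distance to be notably longer than the carbon-carbon distance. The forecaster argued that closing the product ring would make the reaction strongly exothermic. It reasoned that a large driving force and a soft, polarizable dipole should bring the transition state early on the path. The phenyl group on C7 should temper the dipole slightly through conjugation. The forecaster inferred from all this a figure for the barrier and a figure for each forming distance.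

That leaves you with three things to check: the two contacts, the height of the climb, and the place of the transition state on the path. Let us take them in that order.

The optimised structure of the saddle point has a single imaginary frequency of 406i cm-1. Of the stretching of the two forming bonds in the imaginary mode, C7-C3 makes up 76%, and of the stretching of the two forming bonds in the imaginary mode, S8-C1 makes up 24%. The path runs in one stage.

Start with the carbon-carbon contact, where the optimised structure places C7-C3 at 2.34 Å at the transition state. The forecast of 2.25 Å for C7-C3 was 0.09 Å too short, which counts as a hit. On the sulfur side, the same structure has S8-C1 at 2.62 Å. The forecast of 2.55 Å for S8-C1 was 0.07 Å too short, which counts as a hit. For scale, the new ring has C7-C3 at 1.45 Å at the product end of the path and S8-C1 at 1.72 Å.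

Energies come next, and they need a convention. For what comes now, unless the sentence names something else, read every energy as electronic energy at ωB97M-V/def2-TZVP on geometries from B3LYP-D3(BJ)/def2-SVP in the gas phase and every barrier as measured from the separated molecules. One figure for the climb is a barrier of 7.3 kcal/mol above the separated molecules, in electronic energy at B3LYP-D3(BJ)/def2-SVP in the gas phase. The second figure is a barrier of 11.5 kcal/mol above the separated molecules, in electronic energy at ωB97M-V/def2-TZVP//B3LYP-D3(BJ)/def2-SVP in the gas phase. The blind forecast of 10.0 kcal/mol for the barrier in electronic energy above the separated molecules at ωB97M-V/def2-TZVP//B3LYP-D3(BJ)/def2-SVP in the gas phase was 1.5 kcal/mol too low, which counts as a hit.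

The step as a whole comes with a -84.6 kcal/mol reaction energy between the separate, relaxed molecules of the two sides, in electronic energy at ωB97M-V/def2-TZVP//B3LYP-D3(BJ)/def2-SVP in the gas phase.

What goes into the climb? The reactants have to pay for their new shapes, and the calculation shows 15.7 kcal/mol of electronic energy to distort partner A into its transition-state shape at B3LYP-D3(BJ)/def2-SVP in the gas phase. Alongside it stands 11.2 kcal/mol of electronic energy to distort partner B into its transition-state shape at B3LYP-D3(BJ)/def2-SVP in the gas phase. Set against these costs is an electronic interaction energy of -19.5 kcal/mol between the two distorted partners at the transition state at B3LYP-D3(BJ)/def2-SVP in the gas phase.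

The last question is where the transition state stands on the path, and for that we need the electrons. Here the charges are IAO charges and the bond orders are of Wiberg's kind, in the IAO basis, at B3LYP-D3(BJ)/def2-SVP. Charge shifts between the reactants: partner A has given up 0.05 e of charge at the transition state, and partner B has taken up 0.05 e of charge at the transition state. Sulfur carries -0.10 e on S8 at the reactant end of the path and 0.05 e on S8 at the transition state.

Now the bonds themselves. The new contacts show C7-C3 with a bond order of 0.24 and S8-C1 with a bond order of 0.27. The old multiple bonds show C7-N5 with a bond order of 2.16 and C3-C1 with a bond order of 2.58. C7-C3 stands at 20% of its change in bond order, and S8-C1 stands at 22% of its change in bond order. S8-C1 and C7-C3 are about equally far along at the transition state. On average the two forming bonds stand at 21% of their change in bond order at the transition state. The blind forecast that the transition state would be early holds: the transition state is early.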